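`c1ccc([C:8]([CH:9]=[C:6]=[O:5])=[O:2])cc1.C1COC([CH:1]=[O:10])O1>>c1ccc([C:8]2=[CH:9][C:6](=[O:5])[O:10][C@@H:1](C3OCCO3)[O:2]2)cc1`

`CC(C)O[C:8](=[O:2])[CH:9]=[C:6]=[O:5].C1COC([CH:1]=[O:10])O1>>CC(C)O[C:8]1=[CH:9][C:6](=[O:5])[O:10][C@@H:1](C2OCCO2)[O:2]1`

Taken from left to right as drawn, each of the two reactions is a [4+2] cycloaddition of an alpha-oxoketene with a carbonyl compound to a 1,3-dioxin-4-one.

The phenyl member and the isopropoxy member start from the same aldehyde: its carbonyl carbon C1, double-bonded to O10, carries a five-membered ring with two oxygens in it, and that ring is still on C1 on the right-hand side. The other molecule on each left-hand side is an alpha-oxoketene. In it, C8 is double-bonded to O2 and singly bonded to C9; C9 is double-bonded to C6, and C6 is double-bonded to O5.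

Each right-hand side is one molecule, built around a new six-membered ring with two oxygens in it. That ring runs from C8 to C9, C6, O10, C1, O2 and back to C8. Two bonds form in both members: O2-C1 and C6-O10. Three drawn double bonds are gone: O2-C8 drops to a single bond, C9-C6 drops to a single bond, and C1-O10 drops to a single bond. C8-C9 rises to a double bond.

The one group that changes sits on C8, an atom whose bonds change. In the phenyl member it is a phenyl ring, joined through carbon; in the isopropoxy member it is an isopropoxy group, joined through its oxygen. On the left-hand side, C8 with this group is a ketone carbon in the phenyl member and an ester carbon in the isopropoxy member. On the right-hand side, the group stands on the same atom, now a ring carbon with its double bond to C9 and its single bond to O2.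

Lower means more negative or less positive, and a lower member is named only where the two differ by more than 1.0 kcal/mol; either member's reaction energy is a difference between the separate, relaxed molecules of the two sides: right-hand side less left-hand side; reactants and products keep the structures optimised at B3LYP-D3(BJ)/def2-SVP, at whichever level their energy is computed; gas phase and electronic energy are common to the four reaction energies.

At M06-2X/def2-TZVP, -37.3 kcal/mol is computed as the reaction energy of the phenyl member, -24.9 kcal/mol as that of the isopropoxy member; the two differ by 12.4 kcal/mol, with the phenyl member the lower.

At ωB97M-V/def2-TZVP the reaction energy of the phenyl member is -35.0 kcal/mol and that of the isopropoxy member -22.8 kcal/mol; the two differ by 12.2 kcal/mol, with the phenyl member the lower.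

On paper, the isopropoxy member's reaction forwards and the phenyl member's backwards add up to an exchange, whose energy is the isopropoxy member's reaction energy less the phenyl member's.

From M06-2X/def2-TZVP to ωB97M-V/def2-TZVP, +2.3 kcal/mol is the shift of the phenyl member's reaction energy and +2.1 kcal/mol that of the isopropoxy member's; that takes the difference from +12.4 kcal/mol to +12.2 kcal/mol: a change of 0.2 kcal/mol.

For 828 counted pairs from 470 reactions of the class, one reaction energy shifts by 1.9 kcal/mol and a pair's difference by 0.3 kcal/mol (median sizes); in eight pairs out of ten the difference changes by 0.5 kcal/mol at most; of 571 pairs with a lower member at M06-2X/def2-TZVP, that member is still the lower at ωB97M-V/def2-TZVP in 531, the other one in none, and the call is too close in 40; the pairs counted for the class include this pair.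

For a pair of the class that was not counted, take the difference at ωB97M-V/def2-TZVP to be its value at M06-2X/def2-TZVP: within 0.5 kcal/mol of that value eight times out of ten; the lower member stays the lower in 531 of 571 pairs that can be ranked; one reaction energy alone shifts by 1.9 kcal/mol in the median, at least double the 0.3 kcal/mol of a difference; whether either level is right in itself, these counts do not say.

This pair's own difference changes by 0.2 kcal/mol between the two settings, within the rule's 0.5 kcal/mol; the ranking is the same both times: the phenyl member lies lower at M06-2X/def2-TZVP and at ωB97M-V/def2-TZVP.

How often such an estimate holds was counted on some computed cases of the class; for further cases it may hold less often.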